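A: On seeing `C1[C@@H](CCN1c1c(F)cc2c(c1C)n(C1CC1)c(=O)c[c:1]2[Cl:7])[C@H](C)N.[c:8]1([O-:5])ccc(cc1)F>>c1(C)c2c([c:1]([O:5][c:8]3ccc(F)cc3)cc(=O)n2C2CC2)cc(c1N1CC[C@@H]([C@H](C)N)C1)F.[Cl-:7]`, the forecaster thought the carbonyl group would take up the incoming negative charge through the ring.

B: What class of step is that?

A: In kind, the step is an attack of an anion at an aromatic carbon that bears a halogen.

B: What else would help it?

A: The forecaster mistakenly expected the fused benzene ring to offer further delocalization, though resonance places the incoming charge only on the CH next to C1 and on the carbonyl oxygen. It also expected that the fluorine on that ring would help slightly by induction.

B: And what would work against it?

A: The forecaster reasoned that the nitrogen next to the carbonyl group would weaken the pull of that group. It assumed that the ring amino group would donate into the arene. It argued that the charge of the 4-fluorophenoxide would be spread into its own ring, and that this would leave only a moderately strong nucleophile.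

B: How high would the barrier be, then?

A: The forecaster judged that the binding between the two partners would be partly given up at the transition state, and that this would raise the barrier. It concluded that the height should come from this cost weighed against a moderate activation of C1.

B: And the two bonds at C1?

A: The forecaster pictured C1-O5 as partly formed and clearly longer than a normal single bond. It reasoned that C1-Cl7 should be moderately stretched as charge built on the ring and began to shift toward chlorine.

B: Now the calculation. What is it built on?

A: The neural network potential OrbMol v2 produced both energies and geometries. Counting starts at the complex of the two partners, in gas-phase electronic energy.

B: How high is the step?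

A: The computation returns a barrier of 11.2 kcal/mol. The blind forecast of 18.0 kcal/mol for the barrier lay 6.8 kcal/mol too high. Only one starting arrangement and conformer of the partners was followed.

B: And the two sides of the step, set against each other?

A: Here the computed figure is a reaction energy of -28.9 kcal/mol between the minima at either end, with the products still together as one complex.

B: How far have the bonds changed at the transition state?

A: GFN2-xTB provided the Wiberg bond orders and the charges. The computed structure has C1-O5 with a bond order of 0.48 in the transition structure, beside C1-Cl7 with a bond order of 0.90 and C8-O5 with a bond order of 1.18.

B: What about the length of C1-O5?

A: The same structure has C1-O5 at 1.79 Å at the saddle point. The guess of 1.88 Å for C1-O5 proved 0.09 Å too long.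

B: And in the product?

A: There the computation yields a C1-O5 separation of 1.38 Å at the path's end.

B: Which leaves C1-Cl7.

A: For that bond the computed structures have C1-Cl7 of length 1.73 Å at the path's reactant end and a C1-Cl7 distance of 1.79 Å at the transition state. The guess of 2.17 Å for C1-Cl7 ended up 0.38 Å too long. The potential stands in for ωB97M-V in def2-TZVPD. The energy of the saddle point was lowered by three tenths of a kcal/mol, a correction fitted to DFT on steps of this kind.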